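Which bonds change in `C[C:9](C)(C)[OH:8].N[CH:1]=[O:3]>>C[C:9](C)(C)[O:3][CH:1](N)[OH:8]`, what barrier does this step have, and what do I allow for on a next step like it?

O8-C1 and C9-O3 have to be made, C9-O8 has to be broken, and the double bond C1-O3 drops to a single bond. Sorted by what happens to the bonds, this step stands with steps that start from two molecules, from a public data set, recomputed alike, in which likewise two carbon-oxygen bonds form, a carbon-oxygen bond breaks and a carbon-oxygen double bond becomes a single bond. Membership goes by the changing bonds and by which of them share an atom, not by what else the molecules bear; the largest member has 10 non-hydrogen atoms.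

Now look at the two molecules. The alcohol is tert-butanol: its carbon C9 bears three methyl groups and the hydroxyl oxygen O8, which in turn bears one hydrogen. C9 carries no hydrogen of its own and has four neighbours. The other molecule is formamide: its carbon C1 has three neighbours, namely an amino group, one hydrogen and the doubly bonded O3. At the saddle point the reacting atoms C1, O3, C9 and O8 form a ring of four atoms. The tert-butyl group passes from O8 to O3 as one unit. In the product C1 has four neighbours: the amino group, its hydrogen, the hydroxyl oxygen O8 and O3, and O3 now links C1 to the tert-butyl carbon C9.

Counted from the separated molecules: electronic energies, gas phase, geometries from B3LYP-D3(BJ)/def2-SVP throughout. This step's barrier reads 70.2 kcal/mol at B3LYP-D3(BJ)/def2-SVP and 74.3 kcal/mol at ωB97M-V/def2-TZVP, a move by +4.1 kcal/mol. For that change the class's median is +2.9 kcal/mol over 102 steps computed alike; eight of ten lie between +1.4 kcal/mol and +4.6 kcal/mol; this step lies inside that span. Add the class's median to a barrier at B3LYP-D3(BJ)/def2-SVP: in eight of ten or more of these steps the sum lay within 1.7 kcal/mol of the barrier at ωB97M-V/def2-TZVP; on a next step of the class allow for as much. This step's own barriers, 70.2 kcal/mol at B3LYP-D3(BJ)/def2-SVP and 74.3 kcal/mol at ωB97M-V/def2-TZVP, differ by 4.1 kcal/mol; once the median is added the distance is 1.2 kcal/mol (the sum: 73.1 kcal/mol): within the allowance. The 102 steps counted include this step.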